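`O(c1cc(N2C([C@H](c3cccs3)[C@H]2c2[c:2]c(c(OC)cc2)OC[CH:3]=[CH2:8])=O)cc(OC)c1OC)C`

Question: how close do C2 and C3 stand at the transition state of this step, and how high does the barrier lie?

The reaction as drawn is `O(c1cc(N2C([C@H](c3cccs3)[C@H]2c2[c:2]c(c(OC)cc2)OC[CH:3]=[CH2:8])=O)cc(OC)c1OC)C>>c1c(cc(OC)c(c1OC)OC)N1C(=O)[C@H](c2sccc2)[C@H]1c1ccc(OC)c2[c:2]1[C@H:3]([CH2:8])CO2`. This is a five-membered ring closure by an aryl radical onto an allyl group.

In the reactant, the unpaired electron sits on the ring carbon C2. One neighbour of C2 carries the allyloxy group, and the other carries the lactam ring. That ring has four members, with a thienyl group on one carbon and a trimethoxyphenyl group on nitrogen. In the allyl group, C3 is the inner alkene carbon and C8 the terminal one. As drawn, one bond forms: C3-C2 closes. C8-C3 becomes single, and the unpaired electron of the product sits on C8, a methylene end. No drawn bond breaks.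

How long is the new bond at the saddle point, and how much has the alkene bond stretched there? The computation finds C3-C2 measuring 2.38 Å in the transition structure, beside a C8-C3 separation of 1.34 Å in the transition state. For comparison, the alkene bond shows C8-C3 at 1.32 Å at the path's reactant end. The two bonds then show a C3-C2 length of 1.53 Å at the path's end and a C8-C3 distance of 1.49 Å at the end of the path.

What does this geometry cost in energy? For the energies, note that values are gas-phase electronic energy, counted from the minimum on the reactant side. The origin of the energies and coordinates is OrbMol v2, which is a neural network potential. This step has a barrier of 2.3 kcal/mol. And where does it finish? The calculation finds a reaction energy of -34.6 kcal/mol from start to end of the path. The path started from a single initial conformer. The potential mimics ωB97M-V/def2-TZVPD.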